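`COC[C@H:6](C)[OH:3].CC/[CH:8]=[N:7]/C`

C6 carries a methyl group, a methoxymethyl group, the hydrogen H6 and the oxygen O3, and O3 carries the hydrogen H3. At the other pair of reacting atoms, C8 bears an ethyl group and a hydrogen of its own, and N7 bears a methyl group. The reaction as drawn is `COC[C@H:6](C)[OH:3].CC/[CH:8]=[N:7]/C>>COC[C:6](C)=[O:3].CC[CH2:8][NH:7]C`. As drawn, from left to right, this step is an uncatalysed transfer of two hydrogens from an alcohol to an imine.

What has to change between the two sides? H6 leaves C6 and ends on C8, while H3 leaves O3 and ends on N7. Two bonds form, H6-C8 and H3-N7, and two break, H6-C6 and O3-H3. C6-O3 rises to a double bond, and C8-N7 drops to a single bond.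

Where was the saddle point of this step found? It was optimised at B3LYP-D3(BJ)/def2-SVP in the gas phase, as were the minima on both sides. Four further levels, B3LYP/def2-SVP, PBE0-D3(BJ)/def2-SVP, M06-2X/6-31G(d) and ωB97X-D/def2-TZVP, are single points on those structures. That leaves three questions open, and they come one at a time.

How high is the barrier at the geometry's own level? From here on, energies are given in electronic energy at B3LYP-D3(BJ)/def2-SVP in the gas phase and a barrier is counted from the separated molecules, unless something else is named. The step faces a 20.6 kcal/mol barrier in electronic energy above the separated molecules at B3LYP-D3(BJ)/def2-SVP in the gas phase.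

What do the other levels give for this saddle point? The first single point yields a 27.8 kcal/mol barrier in electronic energy above the separated molecules at B3LYP/def2-SVP//B3LYP-D3(BJ)/def2-SVP in the gas phase. Next comes a 19.3 kcal/mol barrier in electronic energy above the separated molecules at PBE0-D3(BJ)/def2-SVP//B3LYP-D3(BJ)/def2-SVP in the gas phase. The third single point brings a 28.4 kcal/mol barrier in electronic energy above the separated molecules at M06-2X/6-31G(d)//B3LYP-D3(BJ)/def2-SVP in the gas phase. The last of the four has a 28.1 kcal/mol barrier in electronic energy above the separated molecules at ωB97X-D/def2-TZVP//B3LYP-D3(BJ)/def2-SVP in the gas phase.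

And what separates the ketone side from the alcohol side, each taken as relaxed molecules? The geometry's own level assigns the step a reaction energy of -4.7 kcal/mol in electronic energy between the separate, relaxed molecules of the two sides at B3LYP-D3(BJ)/def2-SVP in the gas phase. The first single point yields a reaction energy of -4.5 kcal/mol in electronic energy between the separate, relaxed molecules of the two sides at B3LYP/def2-SVP//B3LYP-D3(BJ)/def2-SVP in the gas phase. Next comes a reaction energy of -5.0 kcal/mol in electronic energy between the separate, relaxed molecules of the two sides at PBE0-D3(BJ)/def2-SVP//B3LYP-D3(BJ)/def2-SVP in the gas phase. The third single point brings a reaction energy of -4.2 kcal/mol in electronic energy between the separate, relaxed molecules of the two sides at M06-2X/6-31G(d)//B3LYP-D3(BJ)/def2-SVP in the gas phase. The last of the four has a reaction energy of -5.0 kcal/mol in electronic energy between the separate, relaxed molecules of the two sides at ωB97X-D/def2-TZVP//B3LYP-D3(BJ)/def2-SVP in the gas phase.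

How far does each level stand from the geometry's own, in the same order? For the first single point, the question concerns the dispersion term: at B3LYP-D3(BJ)/def2-SVP, in electronic energy, the D3(BJ) dispersion term lowers the barrier, counted from the separated molecules, by 7.2 kcal/mol. For the second, set against B3LYP-D3(BJ)/def2-SVP, PBE0-D3(BJ)/def2-SVP//B3LYP-D3(BJ)/def2-SVP lowers the barrier, counted from the separated molecules, by 1.3 kcal/mol; both barriers are in electronic energy in the gas phase. For the third, set against B3LYP-D3(BJ)/def2-SVP, M06-2X/6-31G(d)//B3LYP-D3(BJ)/def2-SVP raises the barrier, counted from the separated molecules, by 7.8 kcal/mol; both barriers are in electronic energy in the gas phase. For the fourth, set against B3LYP-D3(BJ)/def2-SVP, ωB97X-D/def2-TZVP//B3LYP-D3(BJ)/def2-SVP raises the barrier, counted from the separated molecules, by 7.5 kcal/mol; both barriers are in electronic energy in the gas phase.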